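Start with what the drawing shows, and trust nothing else yet. The step is `COC(=O)[C:5]1=[CH:2][C@@H:9]2[C:3](=O)[O:8][C@H:10]1[C:1](C(C)=O)=[CH:4]2>>COC(=O)[c:5]1[cH:2][cH:9][cH:4][c:1](C(C)=O)[cH:10]1.O=[C:3]=[O:8]`. In the reactant, C5 carries a methyl ester and C1 carries an acetyl group. C5 is double-bonded to C2, and C1 is double-bonded to C4. C10 stands between the two substituted carbons and is joined to O8 of the lactone bridge. At the other bridgehead, C9 is joined to C2, C4 and the carbonyl carbon C3. C3 and O8 are bonded to each other, and C3 also carries the carbonyl oxygen. The carbon ring of the reactant has six members. Two bonds must break: C9-C3 and C10-O8. The step drawn here, read from left to right, is a retro-Diels-Alder loss of carbon dioxide from the bicyclic adduct of a 2-pyrone and an alkyne.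

From the structures one would expect the two breaks to be unequal. The forecaster judged the carbon-oxygen bond the weaker of the two and expected C10-O8 to stretch ahead of C9-C3. C9-C3 would still lengthen within the same stage, with no intermediate on the way. The forecaster reasoned that the new benzene ring and the release of carbon dioxide would free much energy, so the transition state should sit early. The forecaster reasoned that the ester and acetyl groups should lower the barrier somewhat, but it thought the cost of disrupting two sigma bonds at once would remain.

All of that still has to be tested against the calculation. Energies are given in electronic energy at B3LYP-D3(BJ)/def2-SVP in the gas phase, unless something else is named, and a barrier is counted from the minimum at the reactant end of the path. By bond order is meant the Wiberg bond order in the IAO basis, by charge the IAO charge.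

How long are C9-C3 and C10-O8 partway up the climb? 26% into the stretch of the path in which the bonds change, the electronic energy at B3LYP-D3(BJ)/def2-SVP in the gas phase stands at 12.7 kcal/mol above the minimum at the reactant end of the path; C9-C3 is 1.73 Å long (bond order 0.68), C10-O8 is 1.80 Å long (0.59). Where does the transition state lie? The transition state lies at 34% of the stretch of the path in which the bonds change. The blind forecast that the transition state would be early holds: judged by how far the bond changes have come, the transition state is early.

How high is that saddle point? The calculation gives a barrier of 17.9 kcal/mol in electronic energy above the minimum at the reactant end of the path at ωB97M-V/def2-TZVP//B3LYP-D3(BJ)/def2-SVP in the gas phase. The path's own profile holds a barrier of 13.7 kcal/mol in electronic energy above the minimum at the reactant end of the path at B3LYP-D3(BJ)/def2-SVP in the gas phase. The blind forecast of 27.0 kcal/mol for the barrier in electronic energy above the minimum at the reactant end of the path at B3LYP-D3(BJ)/def2-SVP in the gas phase lies 13.3 kcal/mol over the calculated value.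

On progress, C10-O8 reaches half of its change at 36% of the stretch of the path in which the bonds change, and C9-C3 reaches half of its change at 47% of that stretch. Which of C10-O8 and C9-C3 changes ahead of the other? The blind forecast that C10-O8 would change before C9-C3 along the path stays open: the calculation does not settle it. Do the bonds change in a single run, or in separate ones? The forecast that the path would run in one stage holds: along the path the bonds change in one stage.

What remains of C9-C3 and C10-O8 at the last point worth checking? 94% into the stretch of the path in which the bonds change, the electronic energy at B3LYP-D3(BJ)/def2-SVP in the gas phase stands at 22.5 kcal/mol below the minimum at the reactant end of the path; C9-C3 is 2.37 Å long (bond order 0.08), C10-O8 is 2.30 Å long (0.03). The point at 94% of that stretch is not the path's end: its energy stands 31.3 kcal/mol above the minimum at the product end of the path. The whole step has a reaction energy of -53.8 kcal/mol in electronic energy between the minima at the two ends of the path at B3LYP-D3(BJ)/def2-SVP in the gas phase.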